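`C[Si](C)(C)C/[C:2](=[N:1]\C)[N:8]=[N+:7]=[N-:5]>>C[Si](C)(C)C[c:2]1[n:1](C)[n:5][n:7][n:8]1`

`C/[N:1]=[C:2](\c1cccnc1)[N:8]=[N+:7]=[N-:5]>>C[n:1]1[c:2](-c2cccnc2)[n:8][n:7][n:5]1`

The two reactions shown share their class: either one, taken from left to right as drawn, is an azide-tetrazole ring closure.

Both the (trimethylsilyl)methyl member and the 3-pyridyl member have one molecule on each side. On the left-hand side of each stands an open-chain azide: C2 carries a double bond to N1, which bears a methyl group, and a single bond to N8, the inner end of the azide chain N8, N7, N5. That chain holds a formal positive charge on N7 and a formal negative charge on N5. The right-hand side of each is a tetrazole, a five-membered ring of four nitrogen atoms and one carbon atom, with no formal charges. The bond that the right-hand side has and the left-hand side has not is N1-N5, which closes the ring. No bond is gone. With the ring written in alternating bonds, N1-C2 and N7-N8 each drop to a single bond and C2-N8 rises to a double bond. The one group that is changed sits on C2, an atom whose bonds change: in the (trimethylsilyl)methyl member through its methylene carbon, in the 3-pyridyl member through a ring carbon. On the right-hand side it stands on the same atom, now the ring carbon between N1 and N8.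

Either member's reaction energy is a difference between the reactant and the product, each at its lowest located minimum: right-hand side less left-hand side; reactants and products keep their gas-phase structures, and the solvent model is applied to these in a single-point calculation; two reaction energies within 1.0 kcal/mol of each other are too close to call; otherwise the more negative one is named as the lower; what is compared throughout is the electronic reaction energy at B3LYP-D3(BJ)/def2-SVP.

In the gas phase the reaction energy of the (trimethylsilyl)methyl member is -16.6 kcal/mol and that of the 3-pyridyl member -18.0 kcal/mol: the 3-pyridyl member is lower in reaction energy by 1.4 kcal/mol.

Taken in a conductor-like polarizable continuum model of toluene, the reaction energy is -20.2 kcal/mol in the (trimethylsilyl)methyl member's case and -21.1 kcal/mol in the 3-pyridyl member's: a difference of 0.9 kcal/mol, too close to call.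

The 3-pyridyl member's reaction energy less the (trimethylsilyl)methyl member's equals the energy of an exchange on paper, in which the 3-pyridyl member's reaction runs forwards and the (trimethylsilyl)methyl member's backwards.

The shifts from the gas phase to the conductor-like model of toluene are -3.6 kcal/mol (the (trimethylsilyl)methyl member) and -3.1 kcal/mol (the 3-pyridyl member); with its sign, the difference is -1.4 kcal/mol before and -0.9 kcal/mol after the change, 0.5 kcal/mol apart.

For this class the count runs over 217 pairs, which draw on 176 reactions: 0.2 kcal/mol is the median size of a difference's change, 3.1 kcal/mol that of a reaction energy's shift; in eight pairs out of ten the change is 0.4 kcal/mol or less; for the 57 pairs that can be ranked in the gas phase, the ranking in the conductor-like model of toluene is the same in 47, reversed in none and too close to call in 10; that count includes this pair.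

For a pair of the class that was not counted, the difference in the gas phase serves as the estimate in the conductor-like model of toluene, to within 0.4 kcal/mol eight times out of ten; in 47 of the 57 ranked pairs the lower member stays the same; one reaction energy alone shifts by 3.1 kcal/mol in the median, at least double the 0.2 kcal/mol of a difference; what is measured is the change of medium, not the error of the continuum model.

Carried over unchanged, this pair's difference would be off by 0.5 kcal/mol, outside the 0.4 kcal/mol allowed; the ranking that can be given in the gas phase, with the 3-pyridyl member lower, is too close to call in the conductor-like model of toluene.

How often such an estimate holds was counted on some computed cases of the class; for further cases it may hold less often.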